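In `CC[C:2](C)=[N+:1]=[N-:3]`, C2 carries a methyl and an ethyl group and heads the chain C2, N1, N3, with a formal positive charge on N1 and a formal negative charge on N3. In `FC(F)(F)[C:9]#[CH:7]`, the trifluoromethyl group stands on C9, and the other alkyne carbon, C7, carries a hydrogen. The reaction as drawn is `CC[C:2](C)=[N+:1]=[N-:3].FC(F)(F)[C:9]#[CH:7]>>CC[C@@:2]1(C)[N:1]=[N:3][CH:7]=[C:9]1C(F)(F)F`. The step drawn here, read from left to right, is a 1,3-dipolar cycloaddition of a diazo compound to an alkyne. The diazo compound contributes the three atoms of its chain to the new ring, and the alkyne contributes its two carbons. Two bonds form: C2-C9 joins the carbon with the methyl and ethyl groups to the carbon with the trifluoromethyl group, and N3-C7 joins the terminal nitrogen to the alkyne carbon with the hydrogen. No bond breaks as drawn. C2-N1 drops to a single bond, and C9-C7, a triple bond on the reactant side, is a double bond on the product side. The product `CC[C@@:2]1(C)[N:1]=[N:3][CH:7]=[C:9]1C(F)(F)F` is one molecule with a five-membered ring made up of C2, N1, N3, C7 and C9, and its drawing has no formal charges. In this ring C2 is a saturated carbon with four different substituents, and the drawing gives it one definite configuration. For both reaction energies the reactant side's energy is taken off the product side's: a difference between the separate, relaxed molecules of the two sides; everything here is at B3LYP-D3(BJ)/def2-SVP in the gas phase, the geometries and harmonic frequencies too; throughout this class two molecules become one. This step has an electronic reaction energy of -64.2 kcal/mol; with zero-point energy it stands at -59.2 kcal/mol: a correction of +5.0 kcal/mol. Every vibration keeps some energy even at absolute zero, its zero-point energy; two molecules end as one, so free motion has turned into further vibrations, and the product side holds more zero-point energy. For the 22,029 computed steps of whatever class in which two molecules become one, the largest with 28 non-hydrogen atoms, the correction has a median of +4.5 kcal/mol, and four in five lie between +3.4 kcal/mol and +5.6 kcal/mol; without a class to go by, the estimate is the electronic reaction energy plus 4.5 kcal/mol, give or take 1.1 kcal/mol. That count is mostly of cycloadditions, though, and a whole class of any kind can lie outside its margin. The 479 steps counted for this class have their median correction at +4.5 kcal/mol, and four in five of the corrections lie between +3.7 kcal/mol and +5.4 kcal/mol; this step's own correction lies inside that range. With the class known, add 4.5 kcal/mol to a further step's electronic reaction energy to get the one with zero-point energy, with a margin of 0.9 kcal/mol (how far that range reaches from its median); the margins told here describe the correction's spread, not the reaction energy's accuracy. On this step, by the count of molecules alone, -64.2 kcal/mol plus 4.5 kcal/mol gives -59.7 kcal/mol, 0.5 kcal/mol from the computed -59.2 kcal/mol: inside the count's margin of 1.1 kcal/mol. With the class known, -64.2 kcal/mol plus 4.5 kcal/mol comes to -59.7 kcal/mol, which leaves 0.5 kcal/mol to the computed -59.2 kcal/mol, inside the class's margin of 0.9 kcal/mol; of the two rules neither lands nearer.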